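What does this step do at each reacting atom, and which bonds change?

Look at what sits on the reacting atoms in the drawing: `C/[N+:5]([CH2-:1])=[CH:6]\C#N.C[C:3](C=O)=[CH2:7]>>C[N:5]1[CH2:1][C@:3](C)(C=O)[CH2:7][C@@H:6]1C#N`. The step drawn here, read from left to right, is a 1,3-dipolar cycloaddition of an azomethine ylide to an alkene.

In the ylide, N5 bears a methyl group and a formal positive charge. It is bonded to C1, a methylene end with a formal negative charge, and doubly bonded to C6, which carries one hydrogen and the cyano group. The other molecule is an aldehyde with a terminal alkene: C3 bears a methyl group and the formyl group, and C7 is the methylene end, doubly bonded to C3.

On the product side stands one neutral molecule, a five-membered ring of N5, C1, C3, C7 and C6. Two bonds are new: C6-C7, between the carbon with the cyano group and the methylene end of the alkene, and C1-C3, between the methylene end of the ylide and the carbon with the methyl and formyl groups. C7-C3 drops to a single bond. N5 has three single bonds in the product and no formal charge. C3 and C6 are stereocentres, each drawn with a defined configuration.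

The energies are electronic, in the gas phase; a reaction energy is the difference between the separate, relaxed molecules of the two sides; one set of geometries, optimised at B3LYP-D3(BJ)/def2-SVP, serves both levels. For this step the calculation gives a reaction energy of -52.0 kcal/mol at B3LYP-D3(BJ)/def2-SVP and of -60.9 kcal/mol at ωB97M-V/def2-TZVP: the reaction energy shifts by -8.9 kcal/mol. For this class (449 counted steps), the median shift is -6.9 kcal/mol and eight of ten fall between -8.5 kcal/mol and -5.0 kcal/mol; this step, one of those counted, lies under that span. On a further step of the class, the class's rule gives that step's reaction energy at ωB97M-V/def2-TZVP as the one at B3LYP-D3(BJ)/def2-SVP less 6.9 kcal/mol, allowing 1.9 kcal/mol (how far that span reaches from its median); it is the shift's spread that the margin measures: how near either level comes to the true value is another matter. Applied to this step, the rule turns -52.0 kcal/mol into -58.9 kcal/mol (less 6.9 kcal/mol); at ωB97M-V/def2-TZVP the calculation gives -60.9 kcal/mol; the two values lie 2.0 kcal/mol apart, outside the margin.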